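`C[Si](C)(C)O[C:2]1=[CH:4][C@@H:6]([SiH3:9])[CH:1]=[CH:7]1`

Look first at what is drawn, and you will find a five-membered ring with two groups on it. The silyl group sits on C6, the one saturated ring carbon. C6 has C4 and C1 as neighbours, and each of them carries a hydrogen. The trimethylsiloxy group sits on C2, which is joined to C4 and to C7. Here is the step: `C[Si](C)(C)O[C:2]1=[CH:4][C@@H:6]([SiH3:9])[CH:1]=[CH:7]1>>C[Si](C)(C)O[C:2]1=[CH:7][C@H:1]([SiH3:9])[CH:6]=[CH:4]1`. What changes? Si9-C6 breaks and Si9-C1 forms. C6-C4 and C7-C2 each rise to a double bond, while C2-C4 and C1-C7 each drop to a single bond. The step drawn here, read from left to right, is a [1,5]-sigmatropic shift of a silyl group around a cyclopentadiene ring.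

What could you say from the structures alone? One would expect the silicon to pass between C6 and C1 in a bridged saddle point, partly bonded to both. The forecaster reasoned that long, weak bonds from silicon to carbon should make such bridging cheap. It reasoned that the oxygen on C2 should nudge the barrier slightly down. The forecaster judged that C2 would stand two bonds from the saturated carbon on both sides. It concluded that the two sides would be one substance and that the shift should bring no energy change worth naming.

So how high is the climb? Energies are given in electronic energy at ωB97M-V/def2-TZVP//B3LYP-D3(BJ)/def2-SVP in the gas phase, unless something else is named, and a barrier is counted from the reactant at its lowest located minimum. For this shift the calculation gives a 14.7 kcal/mol barrier in electronic energy above the reactant at its lowest located minimum at ωB97M-V/def2-TZVP//B3LYP-D3(BJ)/def2-SVP in the gas phase. The blind forecast of 14.0 kcal/mol for the barrier in electronic energy above the reactant at its lowest located minimum at ωB97M-V/def2-TZVP//B3LYP-D3(BJ)/def2-SVP in the gas phase was 0.7 kcal/mol too low, which counts as a hit.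

Does that number stay put when you change the level? Keeping the structures of the saddle point and of the minima on both sides as B3LYP-D3(BJ)/def2-SVP gave them, the barrier in electronic energy above the reactant at its lowest located minimum in the gas phase is 15.8 kcal/mol at B3LYP-D3(BJ)/def2-SVP, 13.9 kcal/mol at M06-2X/6-31G(d), 15.5 kcal/mol at ωB97X-D/def2-TZVP and 14.7 kcal/mol at ωB97M-V/def2-TZVP. Now compare with the level that made the geometries. Going from B3LYP-D3(BJ)/def2-SVP to M06-2X/6-31G(d)//B3LYP-D3(BJ)/def2-SVP, in electronic energy in the gas phase, lowers the barrier, counted from the reactant at its lowest located minimum, by 1.9 kcal/mol. Next to it, going from B3LYP-D3(BJ)/def2-SVP to ωB97X-D/def2-TZVP//B3LYP-D3(BJ)/def2-SVP, in electronic energy in the gas phase, moves the barrier, counted from the reactant at its lowest located minimum, by 0.3 kcal/mol, which counts as about the same.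

Solvent comes last. What does acetonitrile do to the barrier? Going from the gas phase to a conductor-like polarizable continuum model of acetonitrile at B3LYP-D3(BJ)/def2-SVP, in electronic energy, moves the barrier, counted from the reactant at its lowest located minimum, by 0.5 kcal/mol, which counts as about the same. Alongside it, going from the gas phase to the SMD (solvation model based on density) continuum model of acetonitrile at B3LYP-D3(BJ)/def2-SVP, in electronic energy, moves the barrier, counted from the reactant at its lowest located minimum, by 0.5 kcal/mol, which counts as about the same. And toluene? Going from the gas phase to a conductor-like polarizable continuum model of toluene at B3LYP-D3(BJ)/def2-SVP, in electronic energy, moves the barrier, counted from the reactant at its lowest located minimum, by 0.3 kcal/mol, which counts as about the same. Alongside that, going from the gas phase to the SMD (solvation model based on density) continuum model of toluene at B3LYP-D3(BJ)/def2-SVP, in electronic energy, moves the barrier, counted from the reactant at its lowest located minimum, by 0.2 kcal/mol, which counts as about the same.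

Where does the step lead? The path ends with a reaction energy in electronic energy between the minima at the two ends of the path at ωB97M-V/def2-TZVP//B3LYP-D3(BJ)/def2-SVP in the gas phase that comes to -0.1 kcal/mol. The same path shows a reaction energy in electronic energy between the minima at the two ends of the path at B3LYP-D3(BJ)/def2-SVP in the gas phase that comes to 0.0 kcal/mol. The separate molecules give a reaction energy in electronic energy between the separate, relaxed molecules of the two sides at ωB97M-V/def2-TZVP//B3LYP-D3(BJ)/def2-SVP in the gas phase that comes to 0.0 kcal/mol. The blind forecast of 0.0 kcal/mol for the reaction energy in electronic energy between the separate, relaxed molecules of the two sides at ωB97M-V/def2-TZVP//B3LYP-D3(BJ)/def2-SVP in the gas phase was exactly right, which counts as a hit.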